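`C[C@@:6]1([CH:5]=O)[CH:7]=[CH:2][CH:4]=[C:3]1[N+](=O)[O-]`

What does swapping a cyclopentyl group for a nitro group on C3 do to this formyl shift around the ring?

Begin with the drawing, taking the nitro member first: `C[C@@:6]1([CH:5]=O)[CH:7]=[CH:2][CH:4]=[C:3]1[N+](=O)[O-]`. C6 carries a methyl group and the formyl carbon C5. C7, its neighbour on one side, carries only a hydrogen. C3, its neighbour on the other side, carries the nitro group. The cyclopentyl member, `C[C@@:6]1([CH:5]=O)[CH:7]=[CH:2][CH:4]=[C:3]1C1CCCC1`, differs on C3 alone, where it bears the cyclopentyl group.

The step is drawn as `C[C@@:6]1([CH:5]=O)[CH:7]=[CH:2][CH:4]=[C:3]1[N+](=O)[O-]>>C[C:6]1=[C:3]([N+](=O)[O-])[CH:4]=[CH:2][C@H:7]1[CH:5]=O`. C5-C7 forms and C5-C6 breaks, while C6-C3 and C2-C4 rise to double bonds and C7-C2 and C4-C3 drop to single bonds. The group that varies stands on C3, which is bonded to C6, the atom that loses C5. C3 keeps all its neighbours.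

The forecaster pictured a delocalised ring system at the transition state. It reasoned that a conjugating nitro group on C3 should lower the energy of the ring pi system and extend that delocalisation. It expected this stabilisation to outweigh the cost of such a group on a somewhat electron-poor ring. It argued that the cyclopentyl group would offer no such electronic help. The forecaster concluded that the nitro member should have the lower barrier, and it guessed a size for the gap.

For the energies that come now, unless something else is named, an energy here is an electronic energy at ωB97M-V/def2-TZVP on geometries from B3LYP-D3(BJ)/def2-SVP in the gas phase, and a barrier is counted from the reactant at its lowest located minimum. The blind forecast that the nitro member would have the lower barrier holds: the barrier in electronic energy above the reactant at its lowest located minimum at ωB97M-V/def2-TZVP//B3LYP-D3(BJ)/def2-SVP in the gas phase for the nitro member, 14.7 kcal/mol, is lower than that for the cyclopentyl member, 15.8 kcal/mol. As to the size of the difference, the blind forecast of 2.5 kcal/mol for the gap by which the nitro member would lie below the other, both barriers taken in electronic energy above the reactant at its lowest located minimum at ωB97M-V/def2-TZVP//B3LYP-D3(BJ)/def2-SVP in the gas phase, came out 1.4 kcal/mol too large, which counts as a hit. In the calculation, the barrier in electronic energy above the reactant at its lowest located minimum at ωB97M-V/def2-TZVP//B3LYP-D3(BJ)/def2-SVP in the gas phase of the nitro member lies 1.1 kcal/mol below that of the cyclopentyl member.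

Now the two transition states. For what comes next, the charges are IAO charges and the bond orders are of Wiberg's kind, in the IAO basis, at B3LYP-D3(BJ)/def2-SVP.

C3 is bonded to C6. The bond to ask about now is C5-C6, the one that breaks at C6. The share of its change in bond order that C5-C6 has made at the transition state of the nitro member, 57%, is larger than that at the transition state of the cyclopentyl member, 51%. Then comes the bond at the far end of the moving carbon: the share of its change in bond order that C5-C7 has made at the transition state of the nitro member, 43%, is smaller than that at the transition state of the cyclopentyl member, 49%. At the transition state of the cyclopentyl member, C5-C6 and C5-C7 are about equally far along. The transition state is central in both members.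

What about the charges on the atoms that C5 leaves and reaches? The two members are about the same in the charge on C5 and the charge on C6, all at the transition state. On C7, the nitro member has -0.13 e on C7 at the transition state of the nitro member, and the cyclopentyl member has -0.15 e on C7 at the transition state of the cyclopentyl member.

And where does the step end? The reaction energy in electronic energy between the separate, relaxed molecules of the two sides at ωB97M-V/def2-TZVP//B3LYP-D3(BJ)/def2-SVP in the gas phase for the cyclopentyl member, -0.1 kcal/mol, and that for the nitro member, -0.8 kcal/mol, are about the same.

What do the barriers look like at the level that supplied the geometries? The barrier in electronic energy above the reactant at its lowest located minimum at B3LYP-D3(BJ)/def2-SVP in the gas phase for the cyclopentyl member, 15.0 kcal/mol, and that for the nitro member, 14.4 kcal/mol, are about the same.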